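In `COC(=O)C[C:3]#[N+:5][S-:4]` the carbon end C3 carries a methylene group that leads on to the methyl ester, N5 stands next to it with a formal positive charge, and S4 ends the chain with a formal negative charge. In `c1coc([CH:9]=[CH2:1])n1` the two ends of the alkene differ: C1 is a plain methylene end, while C9 bears one hydrogen and the oxazole ring. Two ways of joining these molecules are open, and each product is drawn with a five-membered ring. On the substituted carbon at carbon path, `COC(=O)C[C:3]#[N+:5][S-:4].c1coc([CH:9]=[CH2:1])n1>>COC(=O)C[C:3]1=[N:5][S:4][CH2:1][C@H:9]1c1ncco1`, the new bonds are C3-C9 and S4-C1. On the substituted carbon at sulfur path, `COC(=O)C[C:3]#[N+:5][S-:4].c1coc([CH:9]=[CH2:1])n1>>COC(=O)C[C:3]1=[N:5][S:4][C@H:9](c2ncco2)[CH2:1]1`, the pairing is crossed, and the new bonds are C3-C1 and S4-C9. The oxazole ring ends on the ring carbon next to C3 in `COC(=O)C[C:3]1=[N:5][S:4][CH2:1][C@H:9]1c1ncco1` and on the ring carbon next to S4 in `COC(=O)C[C:3]1=[N:5][S:4][C@H:9](c2ncco2)[CH2:1]1`. On both paths C9-C1 drops to a single bond, and C3-N5 is drawn triple on the left and double on the right.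

From the structures alone, the forecaster reasoned that a bond from C9 to sulfur would be long and would form late. It thought that this bond would keep the oxazole ring away from the ester-bearing chain. A bond from C9 to C3 should be short and should bring the ring close to that chain. The forecaster assumed that the bond to C3 would form first and that it should go to the unsubstituted carbon C1. Positive or unpaired character left on C9 should then be stabilised by the oxazole ring until C9 closed onto sulfur. The forecaster expected that the substituted carbon at sulfur path would have the lower barrier, and it guessed the size of the gap between the two paths.

Energies are given in electronic energy at ωB97M-V/def2-TZVP//B3LYP-D3(BJ)/def2-SVP in the gas phase, unless something else is named, and a barrier is counted from the separated molecules. The blind forecast that the substituted carbon at sulfur path would have the lower barrier does not hold: the barrier in electronic energy above the separated molecules at ωB97M-V/def2-TZVP//B3LYP-D3(BJ)/def2-SVP in the gas phase on the substituted carbon at sulfur path, 5.4 kcal/mol, is higher than that on the substituted carbon at carbon path, 2.6 kcal/mol. Concerning the size of the gap, the blind forecast of 3.0 kcal/mol for the gap by which the substituted carbon at sulfur path would lie below the other, both barriers taken in electronic energy above the separated molecules at ωB97M-V/def2-TZVP//B3LYP-D3(BJ)/def2-SVP in the gas phase, came out 5.8 kcal/mol too large.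

For the progress of the bonds and for the charges on the atoms, bond orders are Wiberg bond orders in the IAO basis and charges are IAO charges, at B3LYP-D3(BJ)/def2-SVP. Follow the substituted carbon at carbon path to its saddle point: C3-C9 has covered 28% of the way to its product bond order at the transition state of the substituted carbon at carbon path, and S4-C1 has covered 36% of the way to its product bond order. The rival saddle point has the pairing crossed: C3-C1 has covered 30% of the way to its product bond order at the transition state of the substituted carbon at sulfur path, and S4-C9 has covered 20% of the way to its product bond order. The transition state is early in both paths.

Set side by side, the barrier in electronic energy above the separated molecules at ωB97M-V/def2-TZVP//B3LYP-D3(BJ)/def2-SVP in the gas phase of the substituted carbon at carbon path lies 2.8 kcal/mol below that of the substituted carbon at sulfur path. The substituted carbon at carbon path is favoured over the substituted carbon at sulfur path, of the paths computed. Between the two ring products, the reaction energy in electronic energy between the separate, relaxed molecules of the two sides at ωB97M-V/def2-TZVP//B3LYP-D3(BJ)/def2-SVP in the gas phase on the substituted carbon at sulfur path, -53.6 kcal/mol, and that on the substituted carbon at carbon path, -53.1 kcal/mol, are about the same. The same two saddle points also carry a second pair of numbers: the barrier in electronic energy above the separated molecules at B3LYP-D3(BJ)/def2-SVP in the gas phase on the substituted carbon at sulfur path, -1.5 kcal/mol, and that on the substituted carbon at carbon path, -2.0 kcal/mol, are about the same.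

What remains is the charge at the two ends of the three-atom unit. At the carbon end, the charge on C3 at the transition state of the substituted carbon at sulfur path, 0.12 e, and that at the transition state of the substituted carbon at carbon path, 0.14 e, are about the same. At the sulfur end, the charge on S4 at the transition state of the substituted carbon at carbon path, 0.06 e, is more positive than that at the transition state of the substituted carbon at sulfur path, 0.01 e. Does the charge on S4 at the transition state go along with the barrier here?

In this pair the lower barrier in electronic energy above the separated molecules at ωB97M-V/def2-TZVP//B3LYP-D3(BJ)/def2-SVP in the gas phase goes with the more positive charge on S4 at the transition state.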